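`[CuH:3]<-1<-2(<-[CH:4](C[C@@H]3C[C@]4(Oc5ccc(CC=C)cc5OC)OCOC4=CC3=O)=[CH2:2]2)<-[P](C)(c2c(cccc2)[P]1(C)C)C`

Both sides of the step keep the fused enone ring system, the aryl ether with its allyl and methoxy groups, and both phosphorus atoms on Cu3. The step is drawn here: `[CuH:3]<-1<-2(<-[CH:4](C[C@@H]3C[C@]4(Oc5ccc(CC=C)cc5OC)OCOC4=CC3=O)=[CH2:2]2)<-[P](C)(c2c(cccc2)[P]1(C)C)C>>[Cu:3]<-1([CH2:2][CH2:4]C[C@@H]2C[C@@]3(OCOC3=CC2=O)Oc2c(cc(cc2)CC=C)OC)<-[P](c2ccccc2[P]1(C)C)(C)C`

What happens here is the shift of a hydride from copper to the inner carbon of a bound alkene. In the starting complex Cu3 holds bis(dimethylphosphino)benzene, and the same metal holds H3 as well as the alkene C4-C2 side-on. The inner carbon C4 bears the chain that leads to the enone ring, while the end carbon C2 bears hydrogens alone. By the drawing, C4-H3 forms while Cu3-H3 and Cu3-C4 break. In the product form Cu3 holds C2 as an alkyl group, and C4 bears the former H3.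

The drawing leaves some matters open. Which carbon receives H3, and which carbon keeps the metal? The drawing set the direction of addition, the calculation did not find it, and the direction with Cu3 on C4 is not told here. Was the enone or the allyl alkene tried as a hydride acceptor? No other reactive group of the molecule was tried. What spin state applies along the path? The complex was treated as a singlet at all three points.

Energies and structures were produced by a neural network potential named OrbMol v2; the potential was trained to reproduce ωB97M-V/def2-TZVPD, and geometries and energies carry a correction from a small network, which learned at that level from related steps but from none that leave copper on the end carbon.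

The shape can now be read, starting from the hydrogen in motion. Cu3-H3 is 1.58 Å in the reactant form and 1.61 Å at the saddle. At the saddle point C4-H3 is 1.63 Å. Turning to the metal and the alkene, in the reactant form Cu3-C4 is 2.18 Å, at the transition state 2.11 Å. C4-C2 goes from 1.36 Å in the reactant form to 1.43 Å at the saddle. Bond lengths at the end are not given, as too few were checked.

The energies complete the answer. Counting starts at the first minimum, in gas-phase electronic energy. The forward step requires a climb of 11.5 kcal/mol to the saddle point. A single starting conformer underlies the barrier. The step ends 11.6 kcal/mol below its start, and the profile gives 23.1 kcal/mol for the reverse step. Electronic energies include no zero-point energy, and a hydrogen moves in this step. The other steps of the cycle were not computed.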